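Which bonds change in the step below, between which labelled atoms, and where does the step stand in its class?

In `C=CC(=O)[C@@H]1C[C@@H:7]2[CH:2]=[N:1][C@H:6]1[N:8]=[N:3]2>>C=CC(=O)[C@@H]1C[CH:7]=[CH:2][N:1]=[CH:6]1.[N:3]#[N:8]`, C7 and C6 are the two bridgehead carbons of the reactant, each with one hydrogen. C7 is bonded to N3, to C2 and to a ring methylene; C6 is bonded to N8, to N1 and to a ring methine, and that methine, next to C6, carries a vinyl ketone group.

The step drawn here, read from left to right, is a retro-Diels-Alder loss of dinitrogen from the bicyclic adduct of an azine and an alkene.

Three bridges of two atoms each join C7 to C6: C2 and N1, linked by a double bond; N3 and N8, linked by a double bond; and the methylene and the methine, linked by a single bond. The product side has two molecules. One is dinitrogen, made of N3 and N8. The other is a monocycle of six ring atoms, five carbons and one nitrogen, that carries the vinyl ketone group.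

Two bonds break: C7-N3 and N8-C6. No two atoms that stand apart in the reactant are bonded in the products. C7-C2 rises to a double bond, N1-C2 drops to a single bond, C6-N1 rises to a double bond, and N3-N8 rises to a triple bond.

The energies are electronic, in the gas phase; each reaction energy is taken between the separate, relaxed molecules of the two sides; both levels are run on one set of geometries, from B3LYP-D3(BJ)/def2-SVP.

From B3LYP-D3(BJ)/def2-SVP to B3LYP-D3(BJ)/def2-TZVP this step's reaction energy goes from -29.1 kcal/mol to -34.7 kcal/mol, a shift of -5.6 kcal/mol.

In this class, with 538 steps counted, the median shift is -5.9 kcal/mol and eight of ten fall between -6.4 kcal/mol and -5.3 kcal/mol; this step, one of those counted, lies inside that span.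

With a further step of this class in hand, the class's rule gives that step's reaction energy at B3LYP-D3(BJ)/def2-TZVP as the one at B3LYP-D3(BJ)/def2-SVP less 5.9 kcal/mol; 0.6 kcal/mol is the margin, that span's farthest reach from its median; the margin is on the shift between the two levels alone, not on how accurate either level is.

For this step the rule yields -29.1 kcal/mol less 5.9 kcal/mol, that is -35.0 kcal/mol; the calculation at B3LYP-D3(BJ)/def2-TZVP has -34.7 kcal/mol, 0.3 kcal/mol away, inside the margin.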